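The forecaster could see the structures and the list of bonds that change, and it could see no number from any calculation. The reaction as drawn is `S(C[C@H]1O[C@@H](C)C[C@@:3](c2ccccc2)([CH2:4]1)[O:7][C:9](=[O:8])C)C#N>>[C:9](C)([OH:8])=[O:7].C(SC#N)[C@H]1O[C@@H](C)C[C:3](=[CH:4]1)c1ccccc1`. The reaction is a loss of acetic acid from an acetate.

What can be read off the drawing? In the reactant, C3 bears the phenyl group and the acetate oxygen O7, and its ring neighbour C4 bears H4. O8 is the carbonyl oxygen of the acetate, bonded to C9. As drawn, O8-H4 forms, while O7-C3 and C4-H4 break. C3-C4 rises to a double bond in the ring. In the acetic acid, C9-O7 turns into a double bond and C9-O8 falls to a single bond.

What barrier should such a step have? The forecaster reasoned that O8 would take H4 from C4 within one cyclic transition state, with no outside base in the gas phase. The forecaster pictured that transition state as close to an ion pair of acetate and carbocation. The forecaster argued that a tertiary benzylic C3 should stabilise the developing positive charge. It expected this to lower the barrier against primary or secondary acetates. The forecaster thought that the ring oxygen near C4 would mildly disfavour charge at C3. It also expected a small cost from bringing the acetate and H4 onto one face of the ring. The cyclic transition state was thought to freeze few rotations, so the free energy barrier should lie close to the enthalpy barrier.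

How far should the two breaking bonds stretch? The forecaster reasoned that cleavage at C3 should run ahead of proton transfer. It expected O7-C3 to be greatly stretched at the transition state. It expected C4-H4 to be only moderately stretched, with H4 on the carbon side.

Now the energies. The neural network potential OrbMol v2 yielded the energies and geometries. The potential was fitted to ωB97M-V with def2-TZVPD. Each electronic energy includes a correction from a small network trained on similar steps at the potential's target DFT level. The measure is gas-phase free energy (298 K and 1 atm, Grimme's treatment of low modes), from the minimum on the reactant side.

What separates the two sides of the step? The calculation arrives at an energy of reaction of 1.5 kcal/mol from start to end of the path, with the products together as one complex.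

How high does the barrier lie? The reactant faces a barrier of 35.4 kcal/mol. The blind forecast of 35.0 kcal/mol for the barrier proved 0.4 kcal/mol too low. The path was followed from a single starting conformer.

GFN2-xTB yielded the bond orders, of Wiberg's kind. How do the changing bonds stand at the transition state? The structure shows an O8-H4 bond order of 0.29 in the transition state, an O7-C3 bond order of 0.22 and a C4-H4 bond order of 0.54. The acetate unit shows a C9-O8 bond order of 1.41 and a C9-O7 bond order of 1.50. In the ring, the two carbons share a C3-C4 bond order of 1.28.

Where does H4 stand relative to O8? The optimised structures have O8-H4 at 1.38 Å at the saddle point and O8-H4 measuring 0.98 Å at the product end of the path.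

What of the carbon-oxygen bond that breaks? The computation yields O7-C3 at 1.47 Å at the path's start and O7-C3 measuring 2.14 Å in the transition structure. The forecast of 2.30 Å for O7-C3 was 0.16 Å too long.

And the carbon-hydrogen bond on C4? Here the computed structures show C4-H4 measuring 1.09 Å at the reactant end of the path and C4-H4 measuring 1.26 Å at the saddle point. The guess of 1.25 Å for C4-H4 turned out 0.01 Å too short. Thermal terms come from the potential without the correction.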